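I start with the drawing: `c1ccc([N+:9](=[CH2:4])[O-:1])cc1.C[C:3](C=O)=[CH2:6]>>C[C@:3]1(C=O)[CH2:4][N:9](c2ccccc2)[O:1][CH2:6]1`. N9 carries a phenyl ring and a formal positive charge. O1, bonded to N9, carries the formal negative charge. C4 is a methylene end, double-bonded to N9. In the other molecule, C3 carries a methyl group and a formyl group. C6 is a methylene end, double-bonded to C3. Partner A is `[CH2:4]=[N+:9]([O-:1])c1ccccc1`, which bears O1, C4 and N9, and partner B is `[CH2:6]=[C:3](C)C=O`, which bears C3 and C6. The step drawn here, read from left to right, is a 1,3-dipolar cycloaddition of a nitrone to an alkene.

Now the bonds. Two bonds form: C4-C3 and O1-C6. C4-N9 drops to a single bond. C3-C6 drops to a single bond. N9-O1 is drawn single on both sides. The product ring has five atoms: C3, C4, N9, O1 and C6. In the product, C3 is bonded to four carbons: C4, C6, the methyl carbon and the formyl carbon. The phenyl ring stays on N9.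

That leaves open questions. Does the path pass through an intermediate, or does it run straight through? Along the path the bonds change in one stage. I take the transition state next. It is endo, with the formyl group s-cis to the C3-C6 double bond, and the optimised structure has a single imaginary frequency of 351i cm-1.

How long are the new bonds there? The saddle point shows C4-C3 at 2.32 Å and O1-C6 at 1.95 Å at the transition state. How far has each bond come? Charges are IAO charges and bond orders are Wiberg bond orders in the IAO basis, at B3LYP-D3(BJ)/def2-SVP. C4-C3 stands at 29% of its change in bond order at the transition state, and O1-C6 stands at 45% of its change in bond order. I note a synchronicity of 0.79 at the transition state. And the bonds already drawn? Here I find C4-N9 with a bond order of 1.40 at the transition state, C3-C6 with a bond order of 1.40 and N9-O1 with a bond order of 1.18. Where does that put this point between the reactants and the product? This is an early transition state.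

Which partner gives electrons? Partner A has given up 0.07 e of charge at the transition state, and partner B has taken up 0.07 e of charge at the transition state. I check the frontier orbitals as well. The gap from the HOMO of partner A to the LUMO of partner B at B3LYP-D3(BJ)/def2-SVP, 4.3 eV, is smaller than the gap from the HOMO of partner B to the LUMO of partner A at B3LYP-D3(BJ)/def2-SVP, 5.5 eV.

Now I turn to energies. The setting, unless another is named: electronic energy, PBE0-D3(BJ)/def2-SVP//B3LYP-D3(BJ)/def2-SVP, the gas phase, with a barrier measured from the separated molecules. How high is the climb? The calculation gives a barrier that comes to 1.3 kcal/mol in electronic energy above the separated molecules at PBE0-D3(BJ)/def2-SVP//B3LYP-D3(BJ)/def2-SVP in the gas phase. Beside it stands a barrier that comes to 5.1 kcal/mol in electronic energy above the complex of the two partners at PBE0-D3(BJ)/def2-SVP//B3LYP-D3(BJ)/def2-SVP in the gas phase. Keep basis-set superposition in mind: with a double-zeta basis, partners that sit close use each other's basis functions, so the complex and the saddle point both come out a few kcal/mol too low relative to the separated molecules. Where does the step end? I arrive at a -38.7 kcal/mol reaction energy in electronic energy between the separate, relaxed molecules of the two sides at PBE0-D3(BJ)/def2-SVP//B3LYP-D3(BJ)/def2-SVP in the gas phase.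

One question remains. What does it cost to bend each partner into shape, and what comes back once they interact? The 9.3 kcal/mol of electronic energy to distort partner A, the 11.8 kcal/mol of electronic energy to distort partner B and the electronic interaction energy of -18.5 kcal/mol between them add up to the barrier of 2.6 kcal/mol in electronic energy above the separated molecules at B3LYP-D3(BJ)/def2-SVP in the gas phase. On the same geometries the more reliable ωB97M-V/def2-TZVP gives this step a barrier of 10.3 kcal/mol above the complex of the two partners and a reaction energy of -34.2 kcal/mol.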